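`C[Si](C)(C)C[S@:9]([CH2:6][CH:8]=[CH2:4])=[O:1]`

The bond to make is C4-O1 and the bond to break is C6-S9, in the step `C[Si](C)(C)C[S@:9]([CH2:6][CH:8]=[CH2:4])=[O:1]>>C[Si](C)(C)C[S:9][O:1][CH2:4][CH:8]=[CH2:6]`. The step drawn here, read from left to right, is a [2,3]-sigmatropic rearrangement of an allylic sulfoxide or selenoxide (the Mislow-Evans type).

On the left stands an allyl sulfoxide. S9 carries O1 through a drawn double bond, the allyl group through its methylene carbon C6, and a trimethylsilylmethyl group through that group's methylene carbon. The allyl group runs from C6 through the CH-type carbon C8 to C4, a terminal alkene carbon with two hydrogens, and the drawn double bond lies between C8 and C4. O1, S9, C6, C8 and C4 make up one chain, with O1 and C4 at its two ends. The drawing fixes the configuration at S9 in the sulfoxide. On the right stands an allyl sulfenate ester, with S9 bonded to the trimethylsilylmethyl carbon and to O1, and with no stereo mark at S9. In going across, C4-O1 forms, which joins the oxygen to the allyl chain at its far carbon. C6-S9 breaks, and C6 becomes the new terminal alkene carbon with its two hydrogens. C4-C8 drops to a single bond, C8-C6 rises to a double bond, and S9-O1 drops to a single bond.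

Both levels are run on one set of geometries, from B3LYP-D3(BJ)/def2-SVP; a reaction energy is the difference between the reactant and the product, each at its lowest located minimum; the comparison is of electronic energies in the gas phase. From B3LYP-D3(BJ)/def2-SVP to ωB97M-V/def2-TZVP this step's reaction energy goes from -6.5 kcal/mol to 2.8 kcal/mol: a shift of +9.3 kcal/mol; the two levels give the reaction energy opposite signs. Among the 139 steps counted for this class, the shift has its median at +8.8 kcal/mol; +2.1 kcal/mol to +10.7 kcal/mol holds eight of ten; this step is among those counted and lies inside that span. Given a further step of the class, its reaction energy at B3LYP-D3(BJ)/def2-SVP plus 8.8 kcal/mol stands for the one at ωB97M-V/def2-TZVP, with a margin of 6.7 kcal/mol (how far that span reaches from its median); such a margin covers the move from one level to the other and says nothing of the error left at the second. On this step: -6.5 kcal/mol plus 8.8 kcal/mol gives 2.3 kcal/mol; the value computed at ωB97M-V/def2-TZVP is 2.8 kcal/mol, a gap of 0.5 kcal/mol, inside the margin.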